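Read from the drawing, the reaction `COC(=O)[C:7]1=[C:8](Cl)[O:3][C:1](=[O:9])[C:4]1=[O:2]>>COC(=O)[C:7]([C:8](Cl)=[O:3])=[C:4]=[O:2].[C-:1]#[O+:9]` carries a chlorine atom on C8, a methyl ester group on C7, and two carbonyl oxygens, O9 on C1 and O2 on C4.

The step drawn here, read from left to right, is a loss of carbon monoxide from a furan-2,3-dione to an alpha-oxoketene.

The reactant `COC(=O)[C:7]1=[C:8](Cl)[O:3][C:1](=[O:9])[C:4]1=[O:2]` is a single neutral molecule with one five-membered ring, made up of four carbons and one oxygen. C1 is the atom at which the two breaking bonds meet: O3-C1 breaks and C1-C4 breaks, which opens the ring and detaches C1 with its oxygen O9. No bond joins two atoms that were apart on the reactant side. What is new on the product side lies between atoms already linked. O3-C8, drawn single in the ring, rises to a double bond. C4-C7, also drawn single in the ring, rises to a double bond. C7-C8, drawn double in the ring, drops to a single bond. The open-chain product `COC(=O)[C:7](=[C:4]=[O:2])[C:8](=[O:3])Cl` has an acid chloride group at C8, while C7, C4 and O2 make up its ketene unit. The other product, carbon monoxide `[C-:1]#[O+:9]`, consists of C1 and O9 alone, drawn with a triple bond, a formal negative charge on C1 and a formal positive charge on O9.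

Throughout this class one molecule becomes two; each reaction energy is the difference between the separate, relaxed molecules of the two sides: what the product side has, less what the reactant side has; a single level serves throughout, B3LYP-D3(BJ)/def2-SVP in the gas phase, for geometries and harmonic frequencies too. This step has an electronic reaction energy of 6.5 kcal/mol; with zero-point energy it stands at 2.5 kcal/mol: a correction of -4.0 kcal/mol. The correction is a change in zero-point energy, the energy that every vibration keeps even at absolute zero: one molecule ends as two, so some vibrations have turned into free motion, and the product side holds less zero-point energy. Class aside, over 8,144 computed steps in which one molecule becomes two, none larger than 24 non-hydrogen atoms, -3.8 kcal/mol is the median correction, and from -5.0 kcal/mol to -2.4 kcal/mol lie four in five; for a step whose class is not counted, that gives: electronic reaction energy less 3.8 kcal/mol, margin 1.4 kcal/mol. Within the class, over 350 counted steps, the correction has its median at -4.3 kcal/mol; -4.5 kcal/mol to -3.9 kcal/mol holds four of five; this step's own correction lies inside that range. The finer rule puts the reaction energy with zero-point energy of a further step of the class at its electronic reaction energy less 4.3 kcal/mol, margin 0.4 kcal/mol, that range's farthest reach from its median; such a margin covers the correction alone and says nothing of how accurate either reaction energy is. This step by the coarser rule: 2.7 kcal/mol, against 2.5 kcal/mol from the calculation, a gap of 0.2 kcal/mol, inside that rule's margin of 1.4 kcal/mol. By the class's rule the estimate is 6.5 kcal/mol less 4.3 kcal/mol, or 2.2 kcal/mol: a gap of 0.3 kcal/mol to the computed 2.5 kcal/mol, inside that rule's margin of 0.4 kcal/mol; here the coarser rule comes nearer. B3LYP-D3(BJ)/def2-SVP puts this step's electronic reaction energy too high: on the same geometries ωB97M-V/def2-TZVP gives +1.7 kcal/mol. With zero-point energy that makes -2.3 kcal/mol, which is downhill, not uphill.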